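`[CH2:8]=[N+:5]=[N-:1].C[C:9]([N+](=O)[O-])=[CH2:2]>>C[C@@:9]1([N+](=O)[O-])[N:1]=[N:5][CH2:8][CH2:2]1`

`[CH2:8]=[N+:5]=[N-:1].CCO[C:9](C)=[CH2:2]>>CCO[C@:9]1(C)[N:1]=[N:5][CH2:8][CH2:2]1`

Read from left to right, both reactions drawn here are of one class: each is a 1,3-dipolar cycloaddition of a diazo compound to an alkene.

The single change between the two structures is the group on C9: a nitro group, bonded through nitrogen, in the nitro member, and an ethoxy group, bonded through oxygen, in the ethoxy member. That group sits directly on a reacting atom: C9 is one of the two alkene carbons, and it receives a new bond. In both members the diazo partner is diazomethane, with C8 as its carbon end, N5 as its central nitrogen and N1 as its terminal nitrogen. The alkene also carries a methyl group on C9 and has C2 as its methylene end. Two bonds form, C8-C2 and N1-C9. No bond breaks outright; C8-N5 drops to a single bond, and so does C2-C9. Each product is a ring of five atoms, C9, N1, N5, C8 and C2, with a double bond between N1 and N5. In it C9 is a ring carbon bearing the methyl group and the varied group, and C8 and C2 are ring methylene carbons.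

No lower barrier is named where the two lie within 1.0 kcal/mol; the level B3LYP-D3(BJ)/def2-SVP and the gas phase apply to every barrier here; each structure is optimised at B3LYP-D3(BJ)/def2-SVP, and the harmonic frequencies are computed on it at the same level; either member's barrier starts from the separated molecules; 298.15 K and 1 atm, ideal gas, are the conditions of the free energies; two freely moving molecules have become one body at the saddle point, which trades translation and rotation for vibration, and the free energy counts this trade where the electronic energy does not. In electronic energy the calculation gives 5.6 kcal/mol for the nitro member and 18.8 kcal/mol for the ethoxy member; the gap is 13.2 kcal/mol, and the lower barrier is the nitro member's. In free energy, the nitro member has a barrier of 19.3 kcal/mol and the ethoxy member one of 31.8 kcal/mol: the nitro member has the lower barrier, by 12.5 kcal/mol. With the change of the kind of energy the nitro member's barrier moves by +13.7 kcal/mol and the ethoxy member's by +13.0 kcal/mol: the gap (the ethoxy member's barrier less the nitro member's) goes from +13.2 kcal/mol to +12.5 kcal/mol and so moves by 0.7 kcal/mol. For the 124 pairs counted in this class, which 143 reactions make up, the same change of the kind of energy moves a barrier by 13.7 kcal/mol in the median and a pair's gap by 0.5 kcal/mol, sizes without sign; eight of ten gaps move by 1.0 kcal/mol or less; of the 103 pairs with a called gap in electronic energy the order is the same in free energy for 100, the other way round for none and too close to call for 3; this pair is one of those counted. Where a further pair of the class comes in, take the gap in electronic energy as the estimate of the gap in free energy, usually to within 1.0 kcal/mol; a single barrier is another matter: its median move, 13.7 kcal/mol, is at least twice the gap's, 0.5 kcal/mol; these numbers are on the change of the kind of energy alone, not on how true the harmonic treatment is. This pair's gap moves by 0.7 kcal/mol, within the allowance of 1.0 kcal/mol; and the order stands: the lower barrier is the nitro member's in electronic energy and in free energy.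

How often such an estimate holds was counted on some computed cases of the class; for further cases it may hold less often.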